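`CC[C:7](=[O:6])/[CH:1]=[C:8](/C)[O:3][C:4](=O)COC`

O6-C4 has to form and O3-C4 has to break in this reaction: `CC[C:7](=[O:6])/[CH:1]=[C:8](/C)[O:3][C:4](=O)COC>>CC/[C:7]([O:6][C:4](=O)COC)=[CH:1]/[C:8](C)=[O:3]`. The step drawn here, read from left to right, is a 1,5-shift of an acyl group between the two oxygens of an enol ester of a 1,3-dicarbonyl compound. The reactant is an enol ester with a methoxyacetyl group on O3. C4 is the acyl carbon of that group: it carries a carbonyl oxygen and a methoxymethyl group, and in the reactant it is bonded to O3. O3 is attached to C8, which also bears a methyl group and is double-bonded to C1. C1 carries one hydrogen and links C8 to C7. C7 bears an ethyl group and is a ketone carbon, with O6 as its carbonyl oxygen. Three carbons, C8, C1 and C7, stand between O3 and O6. C7-C1 rises to a double bond and C1-C8 drops to a single bond. O6-C7 drops to a single bond and C8-O3 rises to a double bond. The product is again an enol ester: C7 now bears the ethyl group and the acylated O6, while C8 is a ketone carbon bearing the methyl group, with O3 as its carbonyl oxygen. Measured from the reactant at its lowest located minimum, the two barriers share one level, B3LYP-D3(BJ)/def2-SVP in the gas phase, which also gave geometries and harmonic frequencies; in this class one molecule passes through the saddle point. A barrier with zero-point energy is the electronic barrier plus the change in the energy that vibrations retain at absolute zero. With zero-point energy the barrier of this step reads 13.5 kcal/mol, in electronic energy 14.0 kcal/mol: they differ by the correction, -0.5 kcal/mol. Among 254 steps of this class the correction runs from -0.9 kcal/mol to -0.3 kcal/mol in four cases of five, with -0.6 kcal/mol as its median; the step told here lies inside that range. On a further step of the class take 0.6 kcal/mol off the electronic barrier and keep a margin of 0.3 kcal/mol: that held in at least four of five counted steps. Here: 14.0 kcal/mol less 0.6 kcal/mol leaves 13.4 kcal/mol, against 13.5 kcal/mol computed: 0.1 kcal/mol apart, inside the margin.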